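In `COC(OC)/[C:1](C)=[S+:2]/[O-:6].FC(F)(F)[C:5]#[C:8]C(F)(F)F>>COC(OC)[C@:1]1(C)[S:2][O:6][C:8](C(F)(F)F)=[C:5]1C(F)(F)F` two new bonds have to be made, C1-C5 and O6-C8. No bond is drawn as broken outright. C1-S2 drops to a single bond, and C5-C8 drops to a double bond.

Start with the left-hand partner, `COC(OC)/[C:1](C)=[S+:2]/[O-:6]`. C1 is double-bonded to S2, and S2 is singly bonded to O6, with a formal plus on S2 and a formal minus on O6. C1 also carries a methyl group and a dimethoxymethyl group. The right-hand partner is the alkyne `FC(F)(F)[C:5]#[C:8]C(F)(F)F`, a triple bond between C5 and C8 with a trifluoromethyl group at each end. Both ends of the triple bond carry the same group, so either end can be the one that meets C1, and the drawn product comes out the same.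

Now read across to `COC(OC)[C@:1]1(C)[S:2][O:6][C:8](C(F)(F)F)=[C:5]1C(F)(F)F`. The chain C1, S2, O6 has spanned the alkyne: C1 is bonded to C5, O6 is bonded to C8, and S2 stays between them. The ring in the product runs C1, S2, O6, C8, C5 and back to C1. The formal charges have gone from S2 and O6. C1 now has four different neighbours: the methyl group, the dimethoxymethyl group, S2 and C5, and the product is drawn with a defined configuration there. C5 and C8 each keep their trifluoromethyl group, and the double bond between them sits in the ring. Every atom of both partners ends up in this one product, with nothing left over. At the transition state the reacting atoms form a ring of five atoms. How high is this step?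

Energies are electronic, at B3LYP-D3(BJ)/def2-SVP; the barrier is counted from the complex of the two partners; each number in a solvent rests on single points at the gas-phase geometries and is set against the gas phase; 0.5 kcal/mol or less counts as about the same. For the closure of this ring the calculation gives a barrier of 15.2 kcal/mol in the gas phase. For acetonitrile, the conductor-like model raises the barrier by 0.7 kcal/mol; SMD raises it by 0.4 kcal/mol: the second counts as about the same as in the gas phase. For toluene, the conductor-like model raises the barrier by 0.3 kcal/mol; SMD raises it by 0.3 kcal/mol: both count as about the same as in the gas phase. In the conductor-like model the barrier comes out about the same in acetonitrile and in toluene: 0.4 kcal/mol apart. The charges are IAO charges. The labelled atoms are C1, S2 and O6 of the left-hand partner and C5 and C8 of the alkyne: at them C1-C5 and O6-C8 form, C1-S2 drops to a single bond, C5-C8 drops to a double bond, and S2-O6 is drawn single on both sides. Signs aside, the labelled atoms bear 0.32 e less charge at the transition state than at the reactant end of the path. Take 100 steps computed alike whose labelled atoms bear over 0.10 e less charge, signs aside, at the transition state: acetonitrile in the conductor-like model lowers the barrier in 31 of them, leaves it about the same in 36 and raises it in 33; this step is among the 33 with the higher barrier; in SMD acetonitrile leaves this step's barrier about the same.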